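`O=[C:5]=[CH:8]Br.CC(C)OC[CH:3]=[O:2]>>CC(C)OC[C@H:3]1[C@H:8](Br)[C:5](=O)[O:2]1`

`O=[C:5]=[CH:8]F.CC(C)OC[CH:3]=[O:2]>>CC(C)OC[C@@H:3]1[C@@H:8](F)[C:5](=O)[O:2]1`

The two reactions shown share their class: either one, taken from left to right as drawn, is a [2+2] cycloaddition of a ketene with a carbonyl compound to a beta-lactone.

The bromo member carries a bromine atom on C8 where the fluoro member carries a fluorine atom, and that is the single change between the two reactions. On the left-hand side of each stand two molecules. One is a ketene, whose central carbon C5 is doubly bonded to its oxygen and to C8. The other is an aldehyde, whose carbonyl group is made up of C3 and O2, with a methylene group bearing an isopropoxy group attached to C3. On the right-hand side of each stands one molecule, a beta-lactone. Two bonds are new in both members: C8-C3 forms, and C5-O2 forms, each joining the two molecules of the left-hand side. No bond is gone outright, but C8-C5 drops to a single bond and C3-O2 drops to a single bond. The product has a ring of four atoms, three carbons and one oxygen. On the left-hand side the halogen sits directly on C8, an atom whose bonds change. On the right-hand side it still sits on C8, now a ring carbon bonded to C3 and C5.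

One definition serves both members: right-hand side less left-hand side, taken between the separate, relaxed molecules of the two sides; the reaction energies compared are electronic ones, for the gas phase; reactants and products keep the structures optimised at B3LYP-D3(BJ)/def2-SVP, at whichever level their energy is computed; lower means more negative or less positive, and a lower member is named only where the two differ by more than 1.0 kcal/mol.

The bromo member's reaction energy at B3LYP/def2-SVP amounts to -34.2 kcal/mol, the fluoro member's to -42.8 kcal/mol; the fluoro member's reaction energy is the lower of the two, by 8.6 kcal/mol.

The bromo member has a reaction energy of -40.3 kcal/mol at B3LYP-D3(BJ)/def2-SVP, the fluoro member one of -47.5 kcal/mol: a difference of 7.2 kcal/mol, and the fluoro member lies lower.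

The fluoro member's reaction energy less the bromo member's equals the energy of an exchange on paper, in which the fluoro member's reaction runs forwards and the bromo member's backwards.

The bromo member's reaction energy shifts by -6.1 kcal/mol between B3LYP/def2-SVP and B3LYP-D3(BJ)/def2-SVP; the fluoro member's shifts by -4.7 kcal/mol; the difference was -8.6 kcal/mol and becomes -7.2 kcal/mol: a change of 1.4 kcal/mol.

For 461 pairs from 357 reactions of the class, signs aside, the median is 5.4 kcal/mol for a reaction energy's shift and 0.9 kcal/mol for a difference's change, and 1.5 kcal/mol bounds the change in eight pairs out of ten; 396 pairs can be ranked at B3LYP/def2-SVP, and at B3LYP-D3(BJ)/def2-SVP the ranking is unchanged in 379, reversed in none and lost, as too close, in 17; this pair is part of that count.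

If a further pair from the class is to be judged, carry the difference at B3LYP/def2-SVP over unchanged; eight times out of ten the difference at B3LYP-D3(BJ)/def2-SVP lies within 1.5 kcal/mol of that; the ranking is kept in 379 of 396 ranked pairs; single reaction energies are shifted at least twice as much, 5.4 kcal/mol against 0.9 kcal/mol in the median; the 1.5 kcal/mol reflects how the differences scatter, not how accurate either level is.

For this pair the rule is off by 1.4 kcal/mol, a miss within the 1.5 kcal/mol that covers eight pairs in ten; the ranking is the same both times: the fluoro member lies lower at B3LYP/def2-SVP and at B3LYP-D3(BJ)/def2-SVP.

How often such an estimate holds was counted on some computed cases of the class; for further cases it may hold less often.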